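In the reaction as drawn, `n1c(SCc2ccccc2)n[c:5]([Cl:4])c(C#N)c1SC.c1c[n-:8]cc1>>c1cc(ccc1)CSc1n[c:5](-[n:8]2cccc2)c(C#N)c(n1)SC.[Cl-:4]`, C5 of the substrate carries the chlorine Cl4. One neighbour of C5 in the six-membered ring is a ring nitrogen, and the other is the carbon that bears the cyano group. The ring holds a second nitrogen, and its two remaining carbons each carry a sulfur group, one with a methyl and one with a benzyl. The pyrrolide is a five-membered ring whose nitrogen N8 bears the negative formal charge. Two bonds change: C5-N8 forms and C5-Cl4 breaks, and the chlorine leaves as chloride. The step is an attack of an anion on an aromatic carbon that bears a halogen.

The forecaster reasoned that C5 should be strongly activated by the ring nitrogens and the cyano group. It thought the pyrrolide a soft nucleophile with its charge spread around its ring. It judged that attack should cost the six-membered ring the larger share of the price. The forecaster assumed that chloride would be a good leaving group and would be held only loosely. A single saddle point would be expected. The forecaster pictured C5-N8 there as long compared with a finished bond. It expected C5-Cl4 to be noticeably stretched, since the ring should let charge pass to the chlorine as the nitrogen comes in. The forecaster concluded that the two lengths should be similar.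

The optimised transition state has lengths of 2.24 Å for C5-N8 and 1.74 Å for C5-Cl4 at the saddle point. For comparison, the calculation sets beside these C5-Cl4 at 1.73 Å at the path's start and C5-N8 at 1.38 Å at the end of the path. The blind guess of 1.95 Å for C5-N8 at the saddle ended up 0.29 Å too short. On the breaking bond, the guess of 1.93 Å for C5-Cl4 turned out 0.19 Å too long.

How far has each bond changed at this saddle point? GFN2-xTB provided both the charges and the Wiberg bond orders. This geometry shows a C5-N8 bond order of 0.28 at the saddle beside a C5-Cl4 bond order of 0.97. Which partner supplies the electrons? The pyrrolide has given up charge at the transition state, and the substrate has taken up charge at the saddle point.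

How high is the barrier for this step? The source of the geometries and energies is the neural network potential OrbMol v2. Energies are gas-phase free energy (1 atm, 298 K, Grimme's treatment of low modes), measured from the complex of both partners, unless noted. The computation gives a barrier of 4.6 kcal/mol. The blind guess of 9.0 kcal/mol for the barrier proved 4.4 kcal/mol too high. For the step as a whole, the computed profile has a -37.9 kcal/mol reaction energy between the minima at either end, with the products still together as one complex. The path was followed from a single starting conformer. The potential approximates ωB97M-V/def2-TZVPD. A correction fitted to DFT on similar steps lowered the energy of the saddle point by three tenths of a kcal/mol.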